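`FC(F)(F)[C:4]([CH:5]=[CH2:8])=[CH2:2].CN(C)C(=O)[CH:1]=[CH2:6]`

Two new bonds have to be made: C8-C1 forms and C2-C6 forms. They join the diene `[CH2:8]=[CH:5][C:4](=[CH2:2])C(F)(F)F` to the alkene `[CH2:6]=[CH:1]C(=O)N(C)C`. In the same step C8-C5, C4-C2 and C1-C6 each drop to a single bond, while C5-C4 rises to a double bond. The product `CN(C)C(=O)[C@H:1]1[CH2:8][CH:5]=[C:4](C(F)(F)F)[CH2:2][CH2:6]1` is a six-membered ring that carries the trifluoromethyl group on C4 and the dimethylamide group on C1. At the saddle point the reacting atoms form a ring of six, endo, with the diene s-cis.

How high is the barrier, and what does that word stand for once a kind of energy has been chosen? A convention comes in here: the level is ωB97M-V/def2-TZVP//B3LYP-D3(BJ)/def2-SVP in the gas phase and the energies are given in electronic energy, unless something else is named; a barrier is counted from the separated molecules.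

What is the bare climb? For this saddle point the calculation finds a 14.8 kcal/mol barrier in electronic energy above the separated molecules at ωB97M-V/def2-TZVP//B3LYP-D3(BJ)/def2-SVP in the gas phase.

What does the zero-point energy do to it? Here going from electronic energy to electronic energy with zero-point energy at B3LYP-D3(BJ)/def2-SVP in the gas phase raises the barrier, counted from the separated molecules, by 1.7 kcal/mol. The result is a 16.5 kcal/mol barrier in electronic energy with zero-point energy above the separated molecules at ωB97M-V/def2-TZVP//B3LYP-D3(BJ)/def2-SVP in the gas phase.

And the enthalpy? At this stage going from electronic energy to enthalpy at B3LYP-D3(BJ)/def2-SVP in the gas phase moves the barrier, counted from the separated molecules, by 0.9 kcal/mol, which counts as about the same. The same saddle point then stands at a 15.7 kcal/mol barrier in enthalpy above the separated molecules at ωB97M-V/def2-TZVP//B3LYP-D3(BJ)/def2-SVP in the gas phase.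

How does the number look as a free energy? The computed frequencies say that going from electronic energy to free energy (harmonic, 1 atm) at B3LYP-D3(BJ)/def2-SVP in the gas phase raises the barrier, counted from the separated molecules, by 15.5 kcal/mol.

What happens if the soft vibrations are handled differently? In the treatment after Grimme, the entropy of each vibration lies between that of a harmonic oscillator and that of a free rotor, the softer the vibration the closer to the rotor, while zero-point energy and enthalpy stay harmonic. With it the step has a 31.0 kcal/mol barrier in free energy (low modes after Grimme, 1 atm) above the separated molecules at ωB97M-V/def2-TZVP//B3LYP-D3(BJ)/def2-SVP in the gas phase.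

Which numbers belong to the other standard state? The harmonic value is a 28.4 kcal/mol barrier in free energy (harmonic, 1 M) above the separated molecules at ωB97M-V/def2-TZVP//B3LYP-D3(BJ)/def2-SVP in the gas phase. With the soft modes treated after Grimme it is a 29.1 kcal/mol barrier in free energy (low modes after Grimme, 1 M) above the separated molecules at ωB97M-V/def2-TZVP//B3LYP-D3(BJ)/def2-SVP in the gas phase.

Which free energy goes with the plain harmonic count? It is a 30.3 kcal/mol barrier in free energy (harmonic, 1 atm) above the separated molecules at ωB97M-V/def2-TZVP//B3LYP-D3(BJ)/def2-SVP in the gas phase.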